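Look at the reacting atoms in `c1(-c2ccccn2)oc(=O)n(n1)C[N:7]1C[C@@H](CCC1)C.[CH3:4][Br:2]>>C[C@@H]1CCC[N@+:7](Cn2nc(-c3ccccn3)oc2=O)([CH3:4])C1.[Br-:2]`. The substrate has a six-membered saturated ring and a five-membered ring that holds two nitrogens, one oxygen and a carbonyl group. N7 is the nitrogen of the saturated ring, and it has three carbon neighbours: two ring carbons and a methylene group. That methylene group links N7 to a nitrogen of the five-membered ring, and the ring methyl group stands on a carbon two bonds from N7. And the other partner? C4 carries three hydrogens and Br2. The new bond is N7-C4, and C4-Br2 breaks. In the product N7 bears four carbons and a formal positive charge, and Br2 is a bromide ion.

In kind, the step is a displacement of halide from an alkyl halide by a tertiary amine.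

How high is the barrier of this step? And which number do you mean when you say "the barrier"? You need a convention before any number: numbers mean gas-phase electronic energy, counted from the separate molecules, unless said otherwise. Both geometries and energies stem from the neural network potential OrbMol v2. On that convention the saddle point of this step has a barrier of 22.2 kcal/mol in electronic energy above the isolated molecules. The path was traced from one initial conformer.

Now change the kind of energy. What does the treatment of low modes after Grimme do? It counts each vibration as something between an oscillator and a free rotor, and the softer the vibration, the closer to the rotor. On the scale of free energy (Grimme's treatment of low modes, 1 atm and 298 K), the barrier counted from the separate molecules is 14.1 kcal/mol above its value in electronic energy. You can quote the same saddle point with a barrier of 36.3 kcal/mol in free energy above the isolated molecules.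

What about the zero of the count? Two partners offer a second zero, the pair of them held together as one minimum. Counting from the partners' complex instead of the separate molecules adds 7.6 kcal/mol to the electronic barrier. Quoted that way, the saddle point has a barrier of 29.8 kcal/mol in electronic energy above the two partners' complex. Take free energy on that same zero, and you have a barrier of 32.1 kcal/mol in free energy above the complex of both partners. The potential imitates ωB97M-V in def2-TZVPD.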